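What sits on and next to the reacting atoms can be read straight off the drawing: `C[N:5]=[CH2:2].N[CH:1]=[O:8]>>C[N:5]1[C@@H:1](N)[O:8][CH2:2]1`. Sorted by what happens to the bonds, this step stands with steps that start from two molecules, from a public data set, recomputed at one level, in which likewise a carbon-nitrogen bond forms, a carbon-oxygen bond forms, a carbon-nitrogen double bond becomes a single bond and a carbon-oxygen double bond becomes a single bond. The sorting looks at the changing bonds and at which of them share an atom, at nothing beyond in the molecules; the members hold up to 9 non-hydrogen atoms.

The left-hand molecule, `[CH2:2]=[N:5]C`, is a small imine. Its nitrogen, N5, carries a methyl group and has a double bond to C2, a methylene end with two hydrogens and no other substituent. The right-hand molecule, `N[CH:1]=[O:8]`, is formamide. Its carbonyl carbon, C1, carries an amino group and one hydrogen and has a double bond to O8, which bears nothing further. Neither molecule carries a formal charge, and each brings one double bond between two reacting atoms. The imine nitrogen pairs with the carbonyl carbon: N5-C1 forms. The imine carbon pairs with the carbonyl oxygen: C2-O8 forms. C1-O8 drops to a single bond, and C2-N5 drops to a single bond. The product, `C[N:5]1[CH2:2][O:8][C@@H:1]1N`, holds a new four-membered ring with nitrogen and oxygen opposite each other. N5 now bears three carbons: its methyl carbon, C1 and C2. C1 now bears the amino group, a hydrogen, N5 and O8, and it is drawn as a stereocentre of one set configuration. C2 keeps its two hydrogens and now stands between N5 and O8, and O8 has two single bonds, to C1 and to C2.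

In this class two molecules meet at the saddle point; level, geometries and harmonic frequencies: B3LYP-D3(BJ)/def2-SVP; ideal gases, 298.15 K, 1 atm each; barriers count from the separated molecules. To the electronic barrier are added the changes in zero-point energy and thermal enthalpy and the entropy term, which is minus the temperature times the change in entropy. This step has an electronic barrier of 49.0 kcal/mol; in free energy it stands at 62.5 kcal/mol: a correction of +13.5 kcal/mol. The entropy term alone comes to +12.8 kcal/mol: at the saddle point two molecules move as one unit, and free motion has turned into vibration. Among 46 steps of this class the correction runs from +12.8 kcal/mol to +15.1 kcal/mol in four cases of five, with +14.1 kcal/mol as its median; the step told here lies inside that range. Adding 14.1 kcal/mol to the electronic barrier of each of these steps gave the one in free energy to within 1.3 kcal/mol in at least four cases in five: the margin to keep. Checked on this step itself: 63.1 kcal/mol from the rule, 62.5 kcal/mol from the calculation, a distance of 0.6 kcal/mol, inside the margin.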